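The forecaster had the drawing and the list of changing bonds, and it had no number from any calculation: `n1(c(=O)[nH]c(=O)c(c1)C)[C@@H]1O[C@H](CO)[C@@H]([S:5][CH2:2])C1.C([CH:9]=[CH2:1])#N>>[S:5]([C@H]1C[C@@H](O[C@@H]1CO)n1cc(c([nH]c1=O)=O)C)[CH2:2][CH2:1][CH:9]C#N`. What it could not see was how high the barrier is, or how long the forming bond stands at the saddle point.

The substrate has a sulfur, S5, on its sugar ring, and S5 carries a methylene carbon, C2, that bears the unpaired electron. The acrylonitrile has a terminal carbon, C1, double-bonded to C9, and C9 carries the cyano group. On the right of the arrow C2-C1 is a new bond, C1-C9 drops to a single bond, and the unpaired electron sits on C9. The change drawn is an attack of a carbon radical on an alkene that carries an acceptor group.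

The forecaster reasoned that trading a carbon-carbon pi bond for a stronger sigma bond should release a good deal of energy. It concluded that the transition state should be early and the forming bond should stay long. The forecaster thought the sulfur lone pair would steady the starting radical and cost some driving force. It also expected that donation to make the radical more nucleophilic, and the cyano group should lower the acceptor orbital of the alkene. Polar charge transfer to the alkene should help the transition state, and the forecaster judged that the two effects would largely offset each other. The forecaster assumed that the nitrile and the polar groups of the substrate would bind the two partners to each other before reaction. It expected part of that binding to be lost at the transition state, which should raise the barrier somewhat. From all this the forecaster inferred one value for the barrier and one for the C2-C1 distance at the saddle point.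

Turning to the calculation, barriers start from the complex of the two partners, as gas-phase electronic energy. The source of both geometries and energies is OrbMol v2 (a neural network potential).

The climb comes out as a 7.2 kcal/mol barrier. The blind forecast of 7.5 kcal/mol for the barrier lies 0.3 kcal/mol over the calculated value. The step overall has a -21.2 kcal/mol reaction energy, from one end of the path to the other. A single arrangement and conformer of the partners was followed, and a lower one is not ruled out.

Take the acrylonitrile's carbon-carbon double bond, which has C1-C9 at 1.33 Å at the start of the path, a C1-C9 distance of 1.36 Å in the transition state and a C1-C9 distance of 1.49 Å in the path's last minimum. The bond from sulfur to the radical carbon has S5-C2 measuring 1.70 Å at the reactant end of the path, an S5-C2 distance of 1.72 Å at the saddle point and an S5-C2 distance of 1.81 Å at the product end. The new bond itself has C2-C1 measuring 1.54 Å at the end of the path and a C2-C1 distance of 2.22 Å in the transition structure. The forecast of 2.30 Å for C2-C1 is 0.08 Å longer than the calculated value. The potential was fitted to ωB97M-V in def2-TZVPD.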